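Start with the bonds to be made and broken between the labelled atoms of `N#[C:5][CH2:9][NH:4][C:7](N)=[CH2:1]>>N#[C:5][CH2:1]/[C:7](N)=[NH+:4]\[CH2-:9]`. What changes in this step is this: a carbon-carbon bond forms, a carbon-carbon bond breaks, a carbon-nitrogen single bond becomes a double bond and a carbon-carbon double bond becomes a single bond; the class of this step holds steps that start from one molecule, taken from a public data set and computed anew, that share one pattern of such changes with it. Membership goes by the changing bonds and by which of them share an atom, not by what else the molecule bears; the largest member has 9 non-hydrogen atoms. C1-C5 is the bond to make and C9-C5 the bond to break: C5, the carbon of the cyano group, leaves C9 and ends up on C1. The reactant is a neutral open chain with no formal charge on any atom. Read from the nitrile end, the cyano group sits on C9, a methylene carbon. C9 is joined to N4, which bears one hydrogen, and N4 is joined to C7. C7 bears an amino group and is doubly bound to C1, a terminal methylene carbon. C1 and C9 are the two carbons that receive and give up the cyano group, and C7 and N4 stand between them in the chain. C7-C1 drops to a single bond. In the product, C1 is a methylene carbon bearing the cyano group, C7 is doubly bound to N4, N4 carries a formal positive charge, and C9 is a methylene end bound to N4 alone, with a formal negative charge. On geometries from B3LYP-D3(BJ)/def2-SVP throughout: electronic energies in the gas phase, with barriers from the minimum at the reactant end of the path. Between B3LYP/def2-SVP and B3LYP-D3(BJ)/def2-SVP this step's barrier moves by -0.6 kcal/mol: from 44.6 kcal/mol to 44.0 kcal/mol. That move has a median of -1.1 kcal/mol in its class (38 steps computed alike) and runs from -2.3 kcal/mol to +0.2 kcal/mol in eight of ten: this step lies inside that span. The class moves by -1.1 kcal/mol in the median, by less than its allowance; on a single step the median may help or not; the barrier at B3LYP-D3(BJ)/def2-SVP of a next step computed alike is estimated by its barrier at B3LYP/def2-SVP with the class's median added, give or take 1.3 kcal/mol: of the steps counted, eight of ten or more bear that out. With nothing added this step's barrier at B3LYP/def2-SVP lies 0.6 kcal/mol from the one at B3LYP-D3(BJ)/def2-SVP; the class's median brings it to 43.5 kcal/mol, which is 0.5 kcal/mol off: within the allowance. The 38 steps counted include this step.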